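Take the reaction as drawn: `[CH:8]#[N+:4][CH2-:3].COC(=O)CC[C:2]#[CH:9]>>COC(=O)CC[C:2]1=[CH:9][CH2:3][N:4]=[CH:8]1`. What sits at the reacting atoms? On the left you have a chain of three heavy atoms: C8 carries one hydrogen and a triple bond to N4, N4 carries the positive charge, and C3, a methylene end, carries the negative charge. On the right you have a terminal alkyne: C9 bears one hydrogen, and C2 bears a chain of two methylene groups that ends in a methyl ester group. As drawn, from left to right, this step is a 1,3-dipolar cycloaddition of a nitrile ylide to an alkyne. Which bonds must form? Two of them: C8-C2 joins one end of the ylide to the substituted alkyne carbon, and C3-C9 joins the other end to the terminal one. The C2-C9 triple bond drops to a double bond. And what is new in the product? A five-membered ring of C2, C9, C3, N4 and C8, in which the triple bond of the ylide has become a double bond and both formal charges are gone. C2 now bears the ester chain and C8, and C9 bears its hydrogen and C3. Counted from the separated molecules: electronic energies, gas phase, geometries from B3LYP-D3(BJ)/def2-SVP throughout. 9.6 kcal/mol at M06-2X/def2-TZVP, 9.2 kcal/mol at ωB97M-V/def2-TZVP: this step's barrier moves by -0.4 kcal/mol between the two. For that change the class's median is -0.4 kcal/mol over 143 steps computed alike; eight of ten lie between -0.7 kcal/mol and 0.0 kcal/mol; this step lies inside that span. In the median the class hardly moves, by -0.4 kcal/mol: what matters is the allowance; take the barrier at M06-2X/def2-TZVP of a next step computed alike and add the median of its class; the barrier at ωB97M-V/def2-TZVP should lie within 0.4 kcal/mol of that: in the class itself that held for eight of ten or more of the steps. This step itself: 9.6 kcal/mol at M06-2X/def2-TZVP against 9.2 kcal/mol at ωB97M-V/def2-TZVP, 0.4 kcal/mol apart; with the median added 9.2 kcal/mol, 0.0 kcal/mol apart: within the allowance. This step belongs to the 143 steps counted.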